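`FC(F)[C:5](=[CH2:1])[N-:7][N+:4]#[C:2]c1ccccc1`

What is the barrier of the step drawn below, and which numbers can be quoted for that one saddle point? Reading the structures comes before any energy. C2 carries a phenyl ring and is triply bonded to N4, which bears the positive formal charge. N4 is joined to N7, which bears the negative formal charge. N7 is bonded to C5, and C5 carries a difluoromethyl group and a double bond to the methylene end, C1. The reaction as drawn is `FC(F)[C:5](=[CH2:1])[N-:7][N+:4]#[C:2]c1ccccc1>>FC(F)[C:5]1=[N:7][N:4]=[C:2](c2ccccc2)[CH2:1]1`. As drawn, from left to right, this step is a 1,5-electrocyclisation of an N-vinyl nitrile imine.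

C1 and C2 are the two ends of the open chain, so the new bond C2-C1 closes a ring. The drawn product has a five-membered ring holding two nitrogens. N7-C5 rises to a double bond, and C5-C1 drops to a single bond, while C2-N4 is drawn triple on the left and double on the right. Three questions are open. How high is the saddle point? From which point is the count made? How does the number respond to a change of level on unchanged geometries?

For what follows, the level is ωB97M-V/def2-TZVP//B3LYP-D3(BJ)/def2-SVP in the gas phase and the energies are given in electronic energy, unless something else is named; a barrier is counted from the reactant at its lowest located minimum. On that convention, the step has a barrier in electronic energy above the reactant at its lowest located minimum at ωB97M-V/def2-TZVP//B3LYP-D3(BJ)/def2-SVP in the gas phase that comes to 13.9 kcal/mol.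

The starting point comes next. The minimum at the reactant end of the path is a zero of its own. Counted from that point, the calculation arrives at a barrier in electronic energy above the minimum at the reactant end of the path at ωB97M-V/def2-TZVP//B3LYP-D3(BJ)/def2-SVP in the gas phase that comes to 14.2 kcal/mol.

Now the level of theory, with the structures left untouched. With the saddle point and the minima on both sides kept as optimised at B3LYP-D3(BJ)/def2-SVP, the barrier in electronic energy above the reactant at its lowest located minimum in the gas phase comes to 18.2 kcal/mol at B3LYP-D3(BJ)/def2-SVP, 17.3 kcal/mol at M06-2X/6-311+G(d,p), 16.1 kcal/mol at PBE0-D3(BJ)/def2-TZVP, 15.9 kcal/mol at ωB97X-D/def2-TZVP and 13.9 kcal/mol at ωB97M-V/def2-TZVP. How far does each of these levels move the number away from the level of the geometry? Set against B3LYP-D3(BJ)/def2-SVP, M06-2X/6-311+G(d,p)//B3LYP-D3(BJ)/def2-SVP moves the barrier, counted from the reactant at its lowest located minimum, by 0.9 kcal/mol, which counts as about the same, both in electronic energy in the gas phase. Next in the series, set against B3LYP-D3(BJ)/def2-SVP, PBE0-D3(BJ)/def2-TZVP//B3LYP-D3(BJ)/def2-SVP lowers the barrier, counted from the reactant at its lowest located minimum, by 2.1 kcal/mol, both in electronic energy in the gas phase. Last in the series, set against B3LYP-D3(BJ)/def2-SVP, ωB97X-D/def2-TZVP//B3LYP-D3(BJ)/def2-SVP lowers the barrier, counted from the reactant at its lowest located minimum, by 2.3 kcal/mol, both in electronic energy in the gas phase.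

Where does the step lead? The path ends with a -39.1 kcal/mol reaction energy in electronic energy between the minima at the two ends of the path at B3LYP-D3(BJ)/def2-SVP in the gas phase. The calculation also finds a -50.2 kcal/mol reaction energy in electronic energy between the minima at the two ends of the path at ωB97M-V/def2-TZVP//B3LYP-D3(BJ)/def2-SVP in the gas phase.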